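Start with what is drawn. In `C/[CH:7]=[C:2](/O)[C:5](=[O:9])[NH:8]C` the nitrogen N8 carries a methyl group and a hydrogen and is bonded to the carbonyl carbon C5, whose oxygen is O9. C5 is attached to C2, which bears a hydroxyl group and is doubly bonded to C7. C7 carries a methyl group and a hydrogen. In `C[CH:7]([C:2](O)=[C:5]=[O:9])[NH:8]C` the nitrogen has moved: it now sits on C7, which has four single bonds, while C2, C5 and O9 are lined up as a ketene that keeps the hydroxyl group on C2.

The bookkeeping is short. N8-C7 forms. N8-C5 breaks. C2-C7 drops to a single bond, and C5-C2 rises to a double bond. The reacting atoms N8, C5, C2 and C7 make a ring of four atoms at the transition state.

What would one expect from the drawings alone? The forecaster reasoned that the nitrogen must give up a stabilised amide linkage and attack an alkene end that should attract it only weakly. It reasoned that a four-centre shift producing a high-energy ketene should cost a lot of energy, so the barrier was expected to be large. The forecaster argued that such a costly step should have a late transition state. The forecaster thought the amide bond would be the weaker partner once the carbonyl begins to cumulate with C2, so N8-C5 should stretch before N8-C7 engages. The forecaster pictured the nitrogen swinging across and expected a profile in two stages over one saddle.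

Now walk the path. Two conventions are needed for that: energies are given in electronic energy at B3LYP-D3(BJ)/def2-SVP in the gas phase, unless something else is named, and a barrier is counted from the minimum at the reactant end of the path, and bond orders are Wiberg bond orders in the IAO basis and charges are IAO charges.

Look at the two bonds to nitrogen where the stretch opens: at 1% of the stretch of the path in which the bonds change the electronic energy at B3LYP-D3(BJ)/def2-SVP in the gas phase is 9.7 kcal/mol above the minimum at the reactant end of the path, with N8-C7 at 2.92 Å (bond order 0.01), N8-C5 at 1.40 Å (1.10).

The next thing to ask is how high the top is. The calculation gives a barrier of 65.4 kcal/mol in electronic energy above the minimum at the reactant end of the path at B3LYP-D3(BJ)/def2-SVP in the gas phase. On the same geometries, the second method gives a barrier of 66.1 kcal/mol in electronic energy above the minimum at the reactant end of the path at ωB97M-V/def2-TZVP//B3LYP-D3(BJ)/def2-SVP in the gas phase. On the height: the blind forecast of 48.0 kcal/mol for the barrier in electronic energy above the minimum at the reactant end of the path at B3LYP-D3(BJ)/def2-SVP in the gas phase came out 17.4 kcal/mol too low.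

Where on the path does that top sit? In the calculation, the transition state comes at 47% of the stretch of the path in which the bonds change. On its position: the blind forecast that the transition state would be late does not hold: judged by how far the bond changes have come, the transition state is central.

How do the two nitrogen bonds stand at the top? There, at the transition state, N8-C7 is further along than N8-C5. The midpoints of the two changes can be located as well: N8-C7 is half changed at 46% of the stretch of the path in which the bonds change, and N8-C5 is half changed at 60% of that stretch. On the sequence: the blind forecast that N8-C5 would change before N8-C7 along the path has the numbers leaning against it: they put N8-C7 ahead, though not by enough on every measure for a firm call.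

Past the top, look again at the same two bonds and at the energy on the product side: at 75% of the stretch of the path in which the bonds change the electronic energy at B3LYP-D3(BJ)/def2-SVP in the gas phase is 41.6 kcal/mol above the minimum at the reactant end of the path, with N8-C7 at 1.49 Å (bond order 0.94), N8-C5 at 1.90 Å (0.40).

That leaves the form of the profile as a whole: the blind forecast that the path would run in two stages does not hold: the path runs in one stage.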